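Let us read the drawing before anything else. The reactant is `FC(F)(F)/[CH:1]=[CH:7]/[O:9][CH2:8][CH:4]=[CH2:3]`. You have an oxygen, O9, with two different carbon arms. On one side it is bonded to C7, and C7 is double-bonded to C1, which carries the trifluoromethyl group. On the other side O9 is bonded to the methylene carbon C8, which is joined to C4, and C4 is double-bonded to the methylene end C3. The product is `FC(F)(F)[C@@H:1]([CH2:3][CH:4]=[CH2:8])[CH:7]=[O:9]`, an aldehyde in which C1 still carries the trifluoromethyl group.

What has to happen between the two drawings? C1-C3 forms. O9-C8 breaks. C7-O9 rises to a double bond, and so does C8-C4. C1-C7 drops to a single bond, and so does C4-C3. The reacting atoms form a ring of six atoms at the transition state, and its shape is a chair.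

What would you say from the structures alone? The forecaster reasoned that a shift of this kind passes through one transition state with no intermediate, so the path should run in a single stage. It reasoned that the saddle point would lie midway between ether and aldehyde. The forecaster thought the carbon-oxygen bond to be the weaker partner, so its cleavage was expected to run ahead of the making of the carbon-carbon bond. On the trifluoromethyl group the forecaster argued both ways, and it reasoned that the barrier should stay near that of a plain ether of this type, perhaps slightly below.

Now walk the path with me. Two conventions come with us: energies are given in electronic energy at B3LYP-D3(BJ)/def2-SVP in the gas phase, unless something else is named, and a barrier is counted from the minimum at the reactant end of the path, and the bond orders are of Wiberg's kind, in the IAO basis.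

Where do the two ends of the chain stand at the start of the stretch? Keep your eye on the gap between C1 and C3 and on the bond from O9 to C8: at 3% of the stretch of the path in which the bonds change the electronic energy at B3LYP-D3(BJ)/def2-SVP in the gas phase is 14.3 kcal/mol above the minimum at the reactant end of the path, with C1-C3 at 2.67 Å (bond order 0.05), O9-C8 at 1.49 Å (0.86).

How high is the top? The calculation finds a 26.6 kcal/mol barrier in electronic energy above the minimum at the reactant end of the path at B3LYP-D3(BJ)/def2-SVP in the gas phase. A second functional on the same geometry yields a 32.0 kcal/mol barrier in electronic energy above the minimum at the reactant end of the path at ωB97M-V/def2-TZVP//B3LYP-D3(BJ)/def2-SVP in the gas phase. On the height, the blind forecast of 27.0 kcal/mol for the barrier in electronic energy above the minimum at the reactant end of the path at B3LYP-D3(BJ)/def2-SVP in the gas phase lies 0.4 kcal/mol over the calculated value and counts as a hit.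

And where on the path is that top? The transition state comes at 41% of the stretch of the path in which the bonds change. Concerning its position, the blind forecast that the transition state would be central holds: judged by how far the bond changes have come, the transition state is central.

Now step past the summit and look at the same two contacts again. There, at 51% of the stretch of the path in which the bonds change the electronic energy at B3LYP-D3(BJ)/def2-SVP in the gas phase is 25.5 kcal/mol above the minimum at the reactant end of the path, with C1-C3 at 2.25 Å (bond order 0.42), O9-C8 at 2.04 Å (0.29).

Is there any resting place along the way? The blind forecast that the path would run in one stage holds: the path has a single stage.

One question is left, the sequence of the two bonds. O9-C8 is half changed at 38% of the stretch of the path in which the bonds change, and C1-C3 is half changed at 55% of that stretch. As to that sequence, the blind forecast that O9-C8 would change before C1-C3 along the path has the numbers leaning in its favour: they put O9-C8 ahead, though not by enough on every measure for a firm call.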